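`CC(C)(C)[C:4](=[O:7])[SiH3:5]>>CC(C)(C)[C:4][O:7][SiH3:5]`

`O=[N+]([O-])c1ccc([C:4](=[O:7])[SiH3:5])cc1>>O=[N+]([O-])c1ccc([C:4][O:7][SiH3:5])cc1`

The two reactions shown share their class: either one, taken from left to right as drawn, is a 1,2-shift of silicon from carbon to oxygen in an acylsilane.

Both reactions concern the same three labelled atoms, C4, O7 and Si5, and the same change of bonds among them. The left-hand side of each is one acylsilane: C4 is the carbonyl carbon, double-bonded to O7 and single-bonded to Si5, which carries three hydrogens, and the remaining bond of C4 goes to the group that names the member. The right-hand side of each is again one molecule of the same atoms, a chain from the group through C4 and O7 to Si5. The bond that the right-hand side has and the left-hand side lacks is Si5-O7; the bond that is gone is Si5-C4. C4-O7 drops to a single bond, and C4 is left with two bonds, one to O7 and one to the group. The one group changed from member to member sits on C4 on both sides, directly on an atom whose bonds change. In the tert-butyl member it is a tert-butyl group, attached to C4 through its quaternary carbon. In the 4-nitrophenyl member it is a benzene ring attached to C4 through one ring carbon, with the nitro group on the ring carbon para to that one.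

The structures of reactants and products were optimised once, at B3LYP-D3(BJ)/def2-SVP, and their harmonic frequencies come from that level too; a reaction energy is, for both members, the difference between the reactant and the product, each at its lowest located minimum, left-hand side subtracted from right-hand side; only the kind of energy changes; level and medium stay B3LYP-D3(BJ)/def2-SVP and the gas phase; reaction energies are ranked with their signs, the more negative being the lower, and not ranked at 1.0 kcal/mol or less apart; in the free energies the temperature is 298.15 K and each molecule is an ideal gas at 1 atm. In electronic energy the reaction energy of the tert-butyl member is 35.9 kcal/mol and that of the 4-nitrophenyl member 32.9 kcal/mol: the 4-nitrophenyl member is lower in reaction energy by 3.0 kcal/mol. The tert-butyl member has a reaction energy of 35.1 kcal/mol in free energy, the 4-nitrophenyl member one of 32.4 kcal/mol: the 4-nitrophenyl member is lower in reaction energy by 2.7 kcal/mol. Subtracting the tert-butyl member's reaction energy from the 4-nitrophenyl member's gives the energy of a formal exchange: the 4-nitrophenyl member's reaction forwards, the tert-butyl member's backwards. The tert-butyl member's reaction energy shifts by -0.8 kcal/mol between electronic energy and free energy; the 4-nitrophenyl member's shifts by -0.5 kcal/mol; the difference was -3.0 kcal/mol and becomes -2.7 kcal/mol: a change of 0.3 kcal/mol. For 98 pairs from 80 reactions of the class, signs aside, the median is 0.8 kcal/mol for a reaction energy's shift and 0.4 kcal/mol for a difference's change, and 0.6 kcal/mol bounds the change in eight pairs out of ten; of 47 pairs with a lower member in electronic energy, that member is still the lower in free energy in 41, the other one in none, and the call is too close in 6; that count includes this pair. For one more pair from the class, take the difference in free energy to be its value in electronic energy: within 0.6 kcal/mol of that value eight times out of ten; the lower member stays the lower in 41 of 47 pairs that can be ranked; for a single reaction energy the median shift is 0.8 kcal/mol, two times the difference's 0.4 kcal/mol or more; agreement between the two settings is counted; the accuracy of the harmonic treatment is a separate matter. This pair: a change of 0.3 kcal/mol in the difference, within the 0.6 kcal/mol that covers eight pairs in ten; the 4-nitrophenyl member stays the lower member, in electronic energy and in free energy.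

How often such an estimate holds was counted on some computed cases of the class; for further cases it may hold less often.

B3LYP-D3(BJ)/def2-SVP puts the electronic reaction energies too high: on the same geometries ωB97M-V/def2-TZVP gives +28.9 kcal/mol for the tert-butyl member and +26.3 kcal/mol for the 4-nitrophenyl member.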